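What does the saddle point of this step look like, and how much energy does it demand? The reaction as drawn is `c1cc(ccc1N1CCN(CC1)C(=O)c1c(=O)n2c([n:7]c1)scc2C)OC.[CH3:4][Cl:2]>>C1N(CCN(c2ccc(OC)cc2)C1)C(c1c(n2c(csc2[n+:7](c1)[CH3:4])C)=O)=O.[Cl-:2]`. The change drawn is a displacement of halide from an alkyl halide by a pyridine-type nitrogen. On the left, N7 is a ring nitrogen of a fused bicycle, in which a six-membered ring shares an edge with a five-membered ring containing sulfur; N7 has two ring neighbours and carries no substituent. One neighbour is a ring methine carbon, whose next ring atom bears the amide carbonyl group of the piperazine. The other neighbour is the fusion carbon, which also holds the ring sulfur and the second ring nitrogen. C4 is the carbon of the chloromethane, bonded to Cl2 and three hydrogens. On the right, N7 bears the methyl group and a formal positive charge, and Cl2 stands alone as chloride. One bond forms, N7-C4, and one breaks, C4-Cl2. How long are these two bonds at the transition state? What are their bond orders there? Which partner gives electrons?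

Here, Wiberg bond orders and charges were computed with GFN2-xTB. The optimised transition state has lengths of 1.86 Å for N7-C4 and 2.39 Å for C4-Cl2 in the transition state, and an angle N7-C4-Cl2 of 178° at the saddle. For reference, the two drawn sides show C4-Cl2 at 1.79 Å at the reactant end of the path and an N7-C4 distance of 1.46 Å at the end of the path. The saddle point itself carries an N7-C4 bond order of 0.44 at the saddle and a C4-Cl2 bond order of 0.47. As for the electrons, the substrate has given up charge at the saddle point, and the chloromethane has taken up charge at the saddle point.

How much energy does this structure demand? Behind energies and geometries stands a neural network potential named OrbMol v2. For this question, barriers count from the separate molecules, as gas-phase electronic energy, unless noted. The computation finds a barrier of 36.9 kcal/mol. One starting conformer lies behind the barrier. The potential was trained to match ωB97M-V with def2-TZVPD.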